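`CC[CH:1]=[C:5]=O.COC=[C:6]=[O:7]`

Which bonds between C1, C5, C6 and O7 have to be made, and which have to lose bond order, in `CC[CH:1]=[C:5]=O.COC=[C:6]=[O:7]>>CC[C@H:1]1[C:5](=O)[O:7]/[C:6]1=C/OC`? The step drawn here, read from left to right, is a [2+2] cycloaddition of two ketenes to a 4-alkylidene beta-lactone (the diketene type).

C1-C6 forms and C5-O7 forms: these are the two new bonds, and each joins one molecule to the other. C1-C5 drops to a single bond, and C6-O7 drops to a single bond; each of these is a double bond inside one reactant and remains in place as a link between the same two atoms.

The partner that carries C1 and C5 is `CC[CH:1]=[C:5]=O`. C1 is its terminal ketene carbon: it bears an ethyl group and one hydrogen and is doubly bonded to C5. C5 is the central ketene carbon, and it also carries a doubly bonded oxygen that bears no label. The partner that carries C6 and O7 is `COC=[C:6]=[O:7]`. C6 is its central ketene carbon, doubly bonded to O7 on one side and on the other to a carbon that bears a methoxy group and one hydrogen. The new bond C1-C6 joins the ethyl-bearing end of one ketene to the central carbon of the other, and the new bond C5-O7 joins the central carbon of the first ketene to the oxygen of the second.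

The product `CC[C@H:1]1[C:5](=O)[O:7]/[C:6]1=C/OC` holds a new four-membered ring of C1, C5, O7 and C6. C1 is now a stereocentre, C5 is the lactone carbonyl carbon bonded to the ring oxygen O7, and C6 carries the exocyclic double bond to the methoxy-bearing carbon.

Both barriers count from the separated molecules, at B3LYP-D3(BJ)/def2-SVP in the gas phase, with geometries and harmonic frequencies of that level; in this class two molecules meet at the saddle point. Vibrations keep half a quantum each even at absolute zero: the zero-point energy; its change on the way to the saddle point goes into the barrier. In electronic energy 10.2 kcal/mol, with zero-point energy 11.7 kcal/mol: this reaction's correction comes to +1.5 kcal/mol. Four in five of 272 counted reactions of the class show a correction from +0.8 kcal/mol to +1.9 kcal/mol, median +1.3 kcal/mol. Among these reactions a correction of +1.3 kcal/mol brought the electronic barrier to the one with zero-point energy, within a margin of 0.6 kcal/mol, in at least four cases in five. 10.2 kcal/mol plus 1.3 kcal/mol makes 11.5 kcal/mol; computed: 11.7 kcal/mol; the gap, 0.2 kcal/mol, lies inside the margin.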